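Two small molecules stand on the left of `N[CH:9]=[O:1].C=C[CH:6]([CH:7]=C)[NH2:3]>>C=[CH:7][CH:9](N)[OH:1].[H]/[N:3]=[CH:6]/C=C`. In one of them the carbonyl carbon C9 carries an amino group and a hydrogen, and O1 is doubly bonded to it. In the other, C6 carries the amino nitrogen N3, a hydrogen and two vinyl groups. C7 is the vinyl carbon bonded to C6 in one of those groups, and H3 is one of the two hydrogens on N3.

Which bonds have to change? Comparing the two sides settles that. C7 leaves C6 and ends up on C9, and H3 leaves N3 and ends up on O1. Two bonds form, C9-C7 and O1-H3, and two break, C6-C7 and H3-N3. C9-O1 drops to a single bond, and C6-N3 rises to a double bond. On the right, C9 carries the vinyl group with C7, the amino group and the hydroxyl group of O1 and the former H3, while N3 and C6 stand in a separate molecule with the second vinyl group still on C6. At the transition state the reacting atoms C9, O1, H3, N3, C6 and C7 form a ring of six atoms.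

What would one expect from these structures alone? The forecaster judged that the amide carbonyl would be a poor electrophile because its own nitrogen would donate into it. It reasoned that C9 would welcome the incoming carbon only once O1 had taken up the hydrogen. The O1-H3 bond was therefore expected to change before C6-C7. The forecaster pictured a transition state with a largely broken carbon-carbon bond and a nearly formed new one, and it concluded that this would be a late transition state. A single transition state was expected, with no hidden intermediate and a path in one stage. The forecaster reasoned that the poor electrophile and the carbon migration would both raise the barrier.

Where on the path does the top of the climb lie, and how do the four bonds of the ring stand there? Numbers need a convention. The level is B3LYP-D3(BJ)/def2-SVP in the gas phase and the energies are given in electronic energy, unless something else is named; a barrier is counted from the complex of the two partners. By bond order is meant the Wiberg bond order in the IAO basis, by charge the IAO charge. The transition state comes at 54% of the stretch of the path in which the bonds change. The four bonds to read at the top are C9-C7, O1-H3, C6-C7 and H3-N3: at 54% of the stretch of the path in which the bonds change the electronic energy at B3LYP-D3(BJ)/def2-SVP in the gas phase is 73.6 kcal/mol above the complex of the two partners, with C9-C7 at 1.84 Å (bond order 0.61), O1-H3 at 1.46 Å (0.22), C6-C7 at 2.12 Å (0.39), H3-N3 at 1.10 Å (0.67).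

How high is this top? The step carries a barrier in electronic energy above the complex of the two partners at B3LYP-D3(BJ)/def2-SVP in the gas phase that comes to 73.6 kcal/mol. Right beside it stands a barrier in electronic energy above the complex of the two partners at ωB97M-V/def2-TZVP//B3LYP-D3(BJ)/def2-SVP in the gas phase that comes to 80.2 kcal/mol. Now the height: the blind forecast of 40.0 kcal/mol for the barrier in electronic energy above the complex of the two partners at B3LYP-D3(BJ)/def2-SVP in the gas phase lies 33.6 kcal/mol under the calculated value. The blind forecast that the transition state would be late does not hold: judged by how far the bond changes have come, the transition state is central.

Do the bonds change together or one after the other? The two new bonds are the place to look. C9-C7 reaches half of its change at 47% of the stretch of the path in which the bonds change, and O1-H3 reaches half of its change at 66% of that stretch. Along the path C9-C7 changes before O1-H3, and along the path C9-C7 changes before H3-N3. The guess that C9 would welcome the incoming carbon only once O1 had taken up the hydrogen does not hold. The blind forecast that O1-H3 would change before C6-C7 along the path has the numbers leaning against it: they put C6-C7 ahead, though not by enough on every measure for a firm call. Turning to the form of the path, the forecast that the path would run in one stage holds: the path runs in one stage.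

Now the far side of the climb: where do the same four bonds stand at the last point of the stretch that the calculation follows? At 99% of the stretch of the path in which the bonds change the electronic energy at B3LYP-D3(BJ)/def2-SVP in the gas phase is 42.5 kcal/mol above the complex of the two partners, with C9-C7 at 1.56 Å (bond order 0.96), O1-H3 at 0.99 Å (0.71), C6-C7 at 2.51 Å (0.05), H3-N3 at 1.61 Å (0.17).

The point at 99% of that stretch is not the path's end: its energy stands 24.1 kcal/mol above the minimum at the product end of the path. The whole step has an 18.4 kcal/mol reaction energy in electronic energy between the minima at the two ends of the path at B3LYP-D3(BJ)/def2-SVP in the gas phase.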